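In `C[C@@]1(S(C)(=O)=O)C[C@:6]2(C)[N:4]=[N:2][C@H:5]1[N:3]=[N:9]2>>C[C@@]1(S(C)(=O)=O)C[C:6](C)=[N:4][N:2]=[CH:5]1.[N:3]#[N:9]` the bonds that have to break are C6-N9 and N3-C5, and no bond forms between atoms that were apart. The step drawn here, read from left to right, is a retro-Diels-Alder loss of dinitrogen from the bicyclic adduct of an azine and an alkene.

What does the reactant look like? It is a bicycle whose bridgehead carbons, C6 and C5, are joined by three bridges of two atoms each: N4 and N2 with a double bond between them, N3 and N9 with a double bond between them, and a two-carbon bridge. Any two bridges close a six-membered ring.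

What sits at the reacting atoms? C6 bears a methyl group and C5 a hydrogen. In the carbon bridge, a methylene group stands on C6, and the carbon on C5 carries a methyl group and a methylsulfonyl group.

What becomes of the two nitrogen bridges? N3 and N9 leave as dinitrogen, and N9-N3 rises to a triple bond. The other product is a single six-membered ring with new double bonds C6-N4 and C5-N2, C6 bearing its methyl group and C5 its hydrogen, while N2-N4 drops to a single bond.

Gas phase, electronic energies, barriers from the reactant at its lowest located minimum; the geometries come from B3LYP-D3(BJ)/def2-SVP. -1.1 kcal/mol: by so much this step's barrier moves from B3LYP-D3(BJ)/def2-SVP, 7.7 kcal/mol, to B3LYP-D3(BJ)/def2-TZVP, 6.6 kcal/mol. Of its class 376 steps are computed alike: for them that move has a median of -1.3 kcal/mol, and eight of ten lie between -1.5 kcal/mol and -1.1 kcal/mol: this step lies at the upper edge of that span. For a next step of this class computed alike, add the class's median to its barrier at B3LYP-D3(BJ)/def2-SVP and allow 0.2 kcal/mol either way for the barrier at B3LYP-D3(BJ)/def2-TZVP: eight of ten or more of the counted steps lay inside. Taken as it is, this step's barrier at B3LYP-D3(BJ)/def2-SVP misses the one at B3LYP-D3(BJ)/def2-TZVP by 1.1 kcal/mol; once the median is added the distance is 0.2 kcal/mol (the sum: 6.4 kcal/mol): within the allowance. This step is itself among the 376 steps counted.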